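Bonds first, on this step: `[Rh+2:1]<-1<-2<-3<-4(<-[n:6]5c(-c6[cH:5]c(C)c(C)cc6)[n+]([O-])c6c(n5)C(OC6(C)C)(C)C)(<-[c-]5([c]4(C)[c]1([c]3(C)[c]52C)C)C)[O:2]C(C(C)(C)C)=[O:4]>>[Rh+2:1]<-1<-2<-3<-45(<-[n:6]6nc7c(C(C)(C)OC7(C)C)[n+](c6-c6ccc(C)c(C)[c:5]65)[O-])(<-[O:2]=C([OH:4])C(C)(C)C)<-[c]5([c]4([c-]1([c]2(C)[c]53C)C)C)C`. By the drawing, Rh1-C5 and H5-O4 form, and C5-H5 breaks. The step is a carbon-hydrogen cleavage at rhodium in which a bound carboxylate takes the hydrogen. In the starting complex Rh1 holds pentamethylcyclopentadienyl and pivalate. A neural network potential named OrbMol v2 yielded both energies and geometries. At the start C5 is within reach of Rh1, a contact that is not drawn. N6 of the triazine ring sits on Rh1, and the aryl ring carrying C5 hangs from the ring carbon beside N6. The new bond closes a five-membered ring through Rh1, N6, two carbons and C5, and the ring carbon beside C5 carries a methyl group. The start is the form with one carboxylate arm free, and the cost of getting there from the chelate is left out.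

The forecaster saw the structures, the kind of step and a remark on the starting form, and no number. It reasoned that the start was well set up, with N6 anchoring the ring on the cationic metal, C5 touching Rh1 and O4 free to reach H5, so most of the reorganisation had been paid for and the barrier looked modest. The electron-rich pivalate and the electrophilic rhodium helped further. Against that, it worried that the forming bond to C5 would push the neighbouring methyl toward the pentamethylcyclopentadienyl ring and the pivalate, and that closing the five-membered ring would force the aryl and triazine rings toward one plane, and it therefore placed the barrier a little above that of an unhindered case. For the end it weighed a rhodium-oxygen bond to carboxylate against a rhodium-aryl bond with neutral pivalic acid held through its carbonyl oxygen, an exchange it took as about thermoneutral, and it let the methyl clash offset the gain from the metal-aryl bond, leaving the step slightly uphill. It pictured the saddle point as a concerted, fairly late proton transfer, with the bond from rhodium to C5 already short and C5-H5 well stretched.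

Now the calculation. The system is a singly charged cation, computed without a counterion. OrbMol v2 aims to copy ωB97M-V/def2-TZVPD; a small network trained at this level on like steps corrected its electronic energies. The electronic energies hold no zero-point energy, while a hydrogen moves in this step. The scale is gas-phase electronic energy, from the starting form. The step takes a climb of 8.1 kcal/mol to the saddle point. A single initial conformer underlies the barrier. On the barrier the forecaster named 11.0 kcal/mol, which is 2.9 kcal/mol too high. The step ends 7.4 kcal/mol below its start. For the end minus the start the forecast was 1.5 kcal/mol, 8.9 kcal/mol too high.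

Next, the geometry. At the transition state Rh1-C5 is 2.21 Å; it is 2.55 Å in the first minimum and 2.05 Å in the second minimum. The forecast of 2.24 Å for Rh1-C5 at the saddle point lay 0.03 Å too long. C5-H5 goes from 1.09 Å in the first minimum to 1.33 Å at the saddle point. The guess for C5-H5 in the transition state, 1.36 Å, was 0.03 Å too long. H5-O4 runs from 1.31 Å in the transition state to 0.98 Å in the second minimum. The angle C5-H5-O4 is 167° in the transition structure. Then the atoms around the metal. Rh1-O2 is 2.05 Å in the first minimum, 2.10 Å at the saddle and 2.16 Å in the second minimum. Rh1-N6 is 2.09 Å in the first minimum, 2.08 Å at the transition state and 2.06 Å in the second minimum. The angle N6-Rh1-C5 is 76° at the saddle point and 78° in the second minimum. The angle O2-Rh1-C5 measures 99° at the saddle.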